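In `O=[c:7]1[o:1][c:4](-c2ccc(OC(F)(F)F)cc2)[n:6][s:9]1>>O=[C:7]=[O:1].FC(F)(F)Oc1ccc([C:4]#[N+:6][S-:9])cc1`, the bonds that have to break are C4-O1 and S9-C7, and as drawn no new bond forms between atoms that were apart. As drawn, from left to right, this step is a loss of carbon dioxide from a 1,3,4-oxathiazol-2-one to a nitrile sulfide.

The reactant, `O=[c:7]1[o:1][c:4](-c2ccc(OC(F)(F)F)cc2)[n:6][s:9]1`, is built around a five-membered ring whose atoms run C7, O1, C4, N6, S9 and back to C7. C7 is the carbonyl carbon of the ring: it carries an exocyclic oxygen, which bears no label here, and its two ring neighbours are O1 and S9. C4 lies between O1 and N6 and carries the one substituent of the ring, a phenyl group, on which a trifluoromethoxy group stands para to C4. N6 sits between C4 and S9, and S9 has N6 and C7 as its two neighbours. No hydrogen or other group stands on O1, N6 or S9. Breaking C4-O1 and S9-C7 cuts the ring at two places and divides it into two fragments: C7 stays with O1 and the exocyclic oxygen, while C4, N6 and S9 stay with the aryl group as an open chain. The two products are `O=[C:7]=[O:1]` and `FC(F)(F)Oc1ccc([C:4]#[N+:6][S-:9])cc1`. In carbon dioxide, C7-O1 rises to a double bond, and C7 bears two doubly bonded oxygens. In the nitrile sulfide, C4-N6 is drawn as a triple bond, N6 carries a formal positive charge, and S9, now terminal, carries a formal negative charge.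

Gas phase, electronic energies, barriers from the reactant at its lowest located minimum; the geometries come from B3LYP-D3(BJ)/def2-SVP. This step's barrier is 34.4 kcal/mol at B3LYP-D3(BJ)/def2-SVP and 42.1 kcal/mol at ωB97M-V/def2-TZVP: it moves by +7.7 kcal/mol. Over 97 steps of the class, computed alike, that change has a median of +7.5 kcal/mol; its middle eight tenths run from +6.5 kcal/mol to +8.0 kcal/mol: this step lies inside that span. In eight of ten or more of these steps the class's median, added to the barrier at B3LYP-D3(BJ)/def2-SVP, gave the barrier at ωB97M-V/def2-TZVP to within 1.0 kcal/mol: on a next step of the class computed alike allow for that much. Tried on this step: 41.9 kcal/mol expected, 42.1 kcal/mol found at ωB97M-V/def2-TZVP: off by 0.2 kcal/mol, inside the allowance.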